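Straight off the drawn step `C=[C:8](C/[C:7](C)=[N:6]\O)[CH:3]=O>>C=[C:8]1C[C:7]1(C)[N:6](O)[CH:3]=O`, C7 carries a methyl group, a methylene linker to C8 and a double bond to N6, and N6 bears the hydroxyl group of the oxime; C8 carries a terminal methylene through a double bond, plus the formyl carbon C3.

A carbon-carbon bond forms, a carbon-nitrogen bond forms, a carbon-carbon bond breaks and a carbon-nitrogen double bond becomes a single bond: this pattern the step shares with the other members of its class, steps that start from one molecule, all from a public data set, all recomputed alike. Of a structure only the changing bonds, and which of them have an atom in common, decide on membership; 10 non-hydrogen atoms is the largest member's size.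

The reactant is one open-chain molecule, an aldehyde and a ketone oxime at once, and the chain from C3 to N6 runs through C8, the linker carbon and C7. Two bonds form and one breaks. C8-C3 breaks, which takes the formyl group off C8. C3-N6 forms, which puts that formyl group on nitrogen. C7-C8 forms, and C7-N6 drops to a single bond. At the saddle point the reacting atoms C3, N6, C7 and C8 form a ring of four atoms.

The product is a methylenecyclopropane. New in it is the three-membered ring of C7, C8 and the linker carbon, with C7 now bearing N6 as a ring substituent, and N6 now bearing the formyl group beside its hydroxyl group.

Barriers from the minimum at the reactant end of the path, in electronic energy, in the gas phase, on geometries optimised at B3LYP-D3(BJ)/def2-SVP. At B3LYP-D3(BJ)/def2-SVP this step's barrier is 81.5 kcal/mol, at ωB97M-V/def2-TZVP 79.2 kcal/mol: a move by -2.3 kcal/mol. Of its class 101 steps are computed alike: for them that move has a median of -0.3 kcal/mol, and eight of ten lie between -3.8 kcal/mol and +4.2 kcal/mol: this step lies inside that span. In the median the class hardly moves, by -0.3 kcal/mol: what matters is the allowance; for a next step computed alike expect the barrier at ωB97M-V/def2-TZVP within 4.5 kcal/mol of its barrier at B3LYP-D3(BJ)/def2-SVP plus the class's median: of the steps counted, eight of ten or more bear that out. If nothing is added, this step's barrier at B3LYP-D3(BJ)/def2-SVP is 2.3 kcal/mol off the one at ωB97M-V/def2-TZVP; once the median is added the distance is 2.0 kcal/mol (the sum: 81.2 kcal/mol): within the allowance. This step belongs to the 101 steps counted.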